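`CC(=O)/[CH:3]=[N+:1](\C)[CH2-:5].CO[CH:7]=[CH2:4]`

An acetyl group sits on C3, a methyl group on N1 and a methoxy group on C7 in the reaction as drawn, `CC(=O)/[CH:3]=[N+:1](\C)[CH2-:5].CO[CH:7]=[CH2:4]>>CO[C@@H:7]1[C@H:3](C(C)=O)[N:1](C)[CH2:5][CH2:4]1`.

The step drawn here, read from left to right, is a 1,3-dipolar cycloaddition of an azomethine ylide to an alkene.

What is each molecule? The azomethine ylide `CC(=O)/[CH:3]=[N+:1](\C)[CH2-:5]` has C3, with one hydrogen, drawn double-bonded to N1, which bears the formal positive charge. C5 is a methylene end bonded to N1, and it bears the formal negative charge. The alkene `CO[CH:7]=[CH2:4]` is methyl vinyl ether: C7, with one hydrogen, is double-bonded to C4, a methylene end.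

Which bonds change? C3-C7 forms, C5-C4 forms, and C7-C4 drops to a single bond. The carbon-nitrogen double bond of the ylide is drawn single on the other side of the arrow.

What does the new molecule look like? The product `CO[C@@H:7]1[C@H:3](C(C)=O)[N:1](C)[CH2:5][CH2:4]1` holds a five-membered ring of N1, C3, C7, C4 and C5, and all its atoms are neutral as drawn. C3 and C7 are its two stereocentres.

Every barrier is taken from the separated molecules; no structure was relaxed in a solvent model: each such model acts on the gas-phase geometries as they are; all barriers rest on electronic energies from B3LYP-D3(BJ)/def2-SVP. The barrier of this step is 2.4 kcal/mol in the gas phase, 4.5 kcal/mol in a conductor-like polarizable continuum model of acetonitrile, and the shift is +2.1 kcal/mol. Looking at all 112 counted steps of this class, the median shift of the barrier is +2.4 kcal/mol; eight of ten lie between +1.7 kcal/mol and +3.5 kcal/mol; this step is one of the counted; it lies within that span. For a further step that belongs to this class, the estimate of the barrier in the conductor-like model of acetonitrile is the value in the gas phase plus 2.4 kcal/mol; the margin that goes with the estimate is 1.1 kcal/mol (so far does the span reach from its median); the margin is as wide as the shift scatters in the class and says nothing of a model's accuracy. Carried out on this step, the rule gives 2.4 kcal/mol plus 2.4 kcal/mol, that is 4.8 kcal/mol; the calculation in the conductor-like model of acetonitrile gives 4.5 kcal/mol, so that 0.3 kcal/mol lies between the two, inside the margin; without the 2.4 kcal/mol of the rule the gap is 2.1 kcal/mol.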